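The ring of atoms in which the bonds change has five members at the saddle point, and the transition state is endo; the labels on the reaction as drawn identify them: `C=CC[N+:3](=[CH2:2])[O-:1].N#CC[CH:6]=[CH2:7]>>C=CC[N:3]1[CH2:2][CH2:7][C@H:6](CC#N)[O:1]1`

As drawn, from left to right, this step is a 1,3-dipolar cycloaddition of a nitrone to an alkene.

Three of the five reacting atoms, O1, N3 and C2, belong to the nitrone `C=CC[N+:3](=[CH2:2])[O-:1]`. The other two, C6 and C7, belong to the alkene `C=CCC#N`. In the nitrone, N3 carries the formal positive charge and is bonded to three neighbours: O1, which carries the formal negative charge, the methylene carbon C2, joined to it by a double bond, and an allyl group. C2 bears two hydrogens and no carbon substituent. O1 bears nothing beyond N3.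

In the alkene, C7 is a terminal methylene end with two hydrogens. C6 bears one hydrogen and a cyanomethyl group, whose methylene carbon stands next to C6 and separates the cyano group from the reacting atoms. The methylene carbon of the allyl group likewise stands next to N3, and the carbon-carbon double bond of that group lies outside the reacting atoms. It is still drawn as a double bond in the product, as the cyano group is still drawn as a triple bond.

Two bonds form. C2-C7 joins the two methylene carbons, and O1-C6 joins the nitrone oxygen to the alkene carbon that bears the cyanomethyl group. C2-N3 drops to a single bond, and C7-C6 drops to a single bond. N3-O1 is drawn as a single bond on both sides of the arrow, and the two formal charges are absent from the product.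

The product `C=CC[N:3]1[CH2:2][CH2:7][C@H:6](CC#N)[O:1]1` contains a saturated five-membered ring, which runs from N3 through C2, C7 and C6 to O1 and back to N3. The allyl group remains on N3, and the cyanomethyl group remains on C6, which is now bonded to the ring oxygen and is drawn as a stereocentre. The structures as drawn fix these connections and leave the path between them open.

At B3LYP-D3(BJ)/def2-SVP in the gas phase: electronic energies, counted from the complex of the two partners; a bond's progress is the share made of its change in Wiberg bond order between the path's two ends. 14.9 kcal/mol up to the saddle point, -23.5 kcal/mol from end to end of the path. At the saddle point C2-C7 measures 2.13 Å (bond order 0.43) and O1-C6 measures 2.14 Å (bond order 0.34). At the saddle point the two forming bonds have come 40% of their way on the mean; its class, 415 steps computed alike, has a median of 39%, with eight of ten from 30% to 42%: this step lies inside that span. Halved at the median of their reaction energies, -20.9 kcal/mol, these steps show a median of 37% at the saddle points of the more downhill half and of 41% in the other half: in this class the bonds have come less far at the saddle points of the more downhill steps; this step is of the more downhill half. Over 87 classes computed alike the classes' saddle points lie at a median of 27% in the most downhill third of the classes, by their median reaction energies (-107.9 kcal/mol to -31.5 kcal/mol), of 39% in the middle third and of 51% in the third at the uphill end (-9.5 kcal/mol to +39.7 kcal/mol); this step's class, at -20.9 kcal/mol, stands in the middle third; for related steps textbooks know this direction, the more downhill the earlier the saddle point, as the Hammond postulate. Eight of ten or more of the steps of this step's class keep within 9 points of its median; allow for as much on a next step of the class; less far the more downhill that next step is.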